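Let us start at the whiteboard with what the forecaster saw: the two structures, the bonds that change, the level of theory, the medium and the question asked. It saw no number of the calculation, neither a length nor an energy. Here is the reaction as we draw it: `Cc1cn[c:8]([O:3]/[CH:4]=[N:6]/C)nc1>>Cc1cn[c:8]([N:6](C)[CH:4]=[O:3])nc1`. The step drawn here, read from left to right, is a Chapman rearrangement.

We read the drawing together, atom by atom. C8 is the pyrimidine ring carbon between the two ring nitrogens, and on the left it carries O3. O3 is joined to C4, and C4 is joined to N6, which bears a methyl group. On the right, C8 carries N6, and O3 has become the formyl oxygen on C4. C8-N6 forms and C8-O3 breaks. In the drawing, O3-C4 rises to a double bond and C4-N6 drops to a single bond. The methyl group on the ring stands on the carbon opposite C8.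

Now we follow the forecaster from those structures. The forecaster reasoned that N6 would attack C8 within the same molecule. It expected C8 to be strongly electrophilic between its two ring nitrogens. It also expected both of those nitrogens to take up the negative charge. The forecaster thought that the cyclic path would force poor orbital alignment, which should make the climb costly, while the doubly activated ring should bring the barrier down. It pictured C8 shared between the two heteroatoms at the transition state. The forecaster reasoned that bond formation to N6 should be fairly advanced, and that C8-O3 should be noticeably stretched. It expected the breaking bond to be slightly the shorter of the two. The forecaster also reasoned that O3 would leave as part of a developing carbonyl, which should make the step strongly exothermic. From that and from the two like extensions, it expected a transition state midway between reactant and product.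

We turn to the calculation and begin with the saddle point itself, which has a single imaginary frequency of 527i cm-1. C8-O3 makes up 54% of the stretching of the two forming and breaking bonds in the imaginary mode, and C8-N6 makes up 46% of the stretching of the two forming and breaking bonds in the imaginary mode.

Let us take the oxygen side of the path. It opens with a C8-O3 distance of 1.38 Å at the reactant end of the path, and then comes a C8-O3 distance of 1.67 Å at the transition state. The forecast of 1.90 Å for C8-O3 is 0.23 Å longer than the calculated value.

Next we go to the nitrogen side. The path ends with a C8-N6 distance of 1.40 Å at the product end of the path, and the optimised saddle structure has a C8-N6 distance of 1.80 Å at the transition state. The forecast of 2.00 Å for C8-N6 is 0.20 Å longer than the calculated value.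

Lengths alone leave us asking how far the electrons have moved, so we need two definitions on the board. Here, by bond order is meant the Wiberg bond order in the IAO basis, by charge the IAO charge, at B3LYP-D3(BJ)/def2-SVP. The calculation sets a bond order of 0.51 for C8-N6 at the transition state beside a bond order of 0.57 for C8-O3. The two bonds inside the chain of O3, C4 and N6 come with a bond order of 1.29 for O3-C4 and a bond order of 1.60 for C4-N6.

What about the charges on the two heteroatoms? On the nitrogen we write down N6 with a charge of -0.32 e at the reactant end of the path, next to N6 with a charge of -0.21 e at the transition state. On the oxygen we write down O3 with a charge of -0.31 e at the reactant end of the path, next to O3 with a charge of -0.37 e at the transition state.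

How far along the path does all of this put the saddle point? C8-N6 has covered 47% of the way to its product bond order, and C8-O3 has covered 40% of the way to its product bond order. The two forming and breaking bonds have made 43% of their change in bond order on average. The blind forecast that the transition state would be central holds: this is a central transition state.

That leaves the energies, and we fix the convention for them now: what follows is electronic energy with zero-point energy at PBE0-D3(BJ)/def2-SVP on geometries from B3LYP-D3(BJ)/def2-SVP in the gas phase wherever nothing else is named, with each barrier counted from the reactant at its lowest located minimum. The step as a whole comes with a -28.4 kcal/mol reaction energy in electronic energy with zero-point energy between the separate, relaxed molecules of the two sides at PBE0-D3(BJ)/def2-SVP//B3LYP-D3(BJ)/def2-SVP in the gas phase.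

How much does a continuum around the molecule matter for the climb? Going from the gas phase to the SMD (solvation model based on density) continuum model of acetonitrile at B3LYP-D3(BJ)/def2-SVP, in electronic energy, lowers the barrier, counted from the reactant at its lowest located minimum, by 1.6 kcal/mol. Going from the gas phase to the SMD (solvation model based on density) continuum model of toluene at B3LYP-D3(BJ)/def2-SVP, in electronic energy, lowers the barrier, counted from the reactant at its lowest located minimum, by 1.3 kcal/mol.

Now we come to the height itself. On the geometries optimised at B3LYP-D3(BJ)/def2-SVP, the saddle point's and those of the minima on both sides, the barrier in electronic energy with zero-point energy above the reactant at its lowest located minimum in the gas phase comes to 34.1 kcal/mol at B3LYP-D3(BJ)/def2-SVP, 34.8 kcal/mol at B3LYP-D3(BJ)/def2-TZVP, 35.2 kcal/mol at ωB97X-D/6-311+G(d,p), 35.6 kcal/mol at ωB97X-D/def2-TZVP and 32.2 kcal/mol at PBE0-D3(BJ)/def2-SVP. The blind forecast of 30.0 kcal/mol for the barrier in electronic energy with zero-point energy above the reactant at its lowest located minimum at PBE0-D3(BJ)/def2-SVP//B3LYP-D3(BJ)/def2-SVP in the gas phase lies 2.2 kcal/mol under the calculated value.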